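The forecaster thought first of the boron atom on its carbon ring.

The step as drawn is `C1CC([C:6]2=[CH:4][C@@H:3]([B:2]3OCCO3)[CH:1]=[CH:5]2)C1>>C1CC([C:6]2=[CH:5][C@H:1]([B:2]3OCCO3)[CH:3]=[CH:4]2)C1`. The step drawn here, read from left to right, is a [1,5]-sigmatropic shift of a boryl group around a cyclopentadiene ring. The two sides of this step are mirror images of one molecule, which a drawing without stereo marks does not show: the step is degenerate.

What can be read off the drawing? The ring holds five carbons: C1, C3, C4, C5 and C6. In the reactant B2 stands on C3, and the cyclobutyl group stands on C6. B2 also carries two oxygen atoms, joined to each other by a two-carbon bridge. The ring's drawn double bonds are C6-C4 and C1-C5. In the product B2 stands on C1: B2-C3 breaks and B2-C1 forms. C3-C4 rises to a double bond. C5-C6 rises to a double bond. C6-C4 drops to a single bond. C1-C5 drops to a single bond.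

What should the climb look like from these structures alone? The forecaster reasoned that the empty p orbital on boron could accept electron density from the diene face. It reasoned that boron should bridge C1 and C3 roughly equally at the saddle point. The two oxygen atoms were thought to donate into boron and weaken its acceptor ability somewhat. The cyclobutyl group should act only as a mild donor and should leave the barrier essentially unchanged. From these thoughts the forecaster guessed a height for the barrier. The two partial bonds to boron should be stretched equally beyond a normal single bond. Reactant and product should lie level, and the forecaster concluded that the transition state should be central by symmetry.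

How high is the climb? For the energies, the level is ωB97M-V/def2-TZVP//B3LYP-D3(BJ)/def2-SVP in the gas phase, the energies are given in free energy (harmonic, 1 atm) and a barrier is counted from the reactant at its lowest located minimum, unless something else is named. From one end of the step to the other, the calculation has a reaction energy that comes to 0.0 kcal/mol between the reactant and the product, each at its lowest located minimum, in free energy (harmonic, 1 atm) at ωB97M-V/def2-TZVP//B3LYP-D3(BJ)/def2-SVP in the gas phase. Across the functionals, the barrier in free energy (harmonic, 1 atm) above the reactant at its lowest located minimum in the gas phase, always with the saddle point and the minima on both sides as optimised at B3LYP-D3(BJ)/def2-SVP, comes to 13.9 kcal/mol at B3LYP-D3(BJ)/def2-SVP, 15.9 kcal/mol at B3LYP-D3(BJ)/def2-TZVP, 13.3 kcal/mol at M06-2X/6-311+G(d,p), 12.2 kcal/mol at PBE0-D3(BJ)/def2-TZVP and 14.4 kcal/mol at ωB97M-V/def2-TZVP. The blind forecast of 14.0 kcal/mol for the barrier in free energy (harmonic, 1 atm) above the reactant at its lowest located minimum at ωB97M-V/def2-TZVP//B3LYP-D3(BJ)/def2-SVP in the gas phase came out 0.4 kcal/mol too low, which counts as a hit.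

What kind of saddle point lies at the top? The optimised structure has a single imaginary frequency of 374i cm-1, and the path runs in one stage.

How long are the two bonds to boron there? The path shows B2-C3 measuring 1.58 Å at the reactant end of the path and then B2-C3 measuring 1.76 Å at the transition state. The forecast of 1.92 Å for B2-C3 came out 0.16 Å too long. The new bond has B2-C1 measuring 1.58 Å at the product end of the path, against B2-C1 measuring 1.77 Å at the transition state. For this second bond, the forecast of 1.92 Å for B2-C1 came out 0.15 Å too long, which counts as a hit.

How far has each bond come at the top of the climb? Here the bond orders are of Wiberg's kind, in the IAO basis and the charges are IAO charges, at B3LYP-D3(BJ)/def2-SVP. The two bonds to boron carry a bond order of 0.51 for B2-C1 at the transition state and a bond order of 0.53 for B2-C3. Around the ring the computed structure has a bond order of 1.29 for C3-C4 and a bond order of 1.41 for C5-C6. Beside these stand a bond order of 1.31 for C1-C5 and a bond order of 1.43 for C6-C4. In terms of progress, B2-C1 stands at 54% of its change in bond order, and B2-C3 stands at 44% of its change in bond order. On average the two forming and breaking bonds stand at 49% of their change in bond order, with a synchronicity of 0.90 at the transition state. The motion at the saddle point divides as well: of the stretching of the two forming and breaking bonds in the imaginary mode, B2-C1 makes up 53%, and of the stretching of the two forming and breaking bonds in the imaginary mode, B2-C3 makes up 47%.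

As to where the saddle point lies along the path, the blind forecast that the transition state would be central holds: the saddle point is central.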